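Start with the groups on the reacting atoms, as drawn in `CC[S@@:5]([CH2:6][CH3:3])=[N:8]S(=O)(=O)c1ccoc1>>[CH2:3]=[CH2:6].CC[S:5][NH:8]S(=O)(=O)c1ccoc1`. S5 carries two ethyl groups and is double-bonded to N8. N8 carries a sulfonyl group, and that sulfonyl group carries a furan ring. C6 is the methylene bound to S5, and C3 is the methyl carbon beside it, with H3 on C3. Which bonds have to change? H3-N8 forms, H3-C3 and C6-S5 break, C3-C6 rises to a double bond, and S5-N8 drops to a single bond.

The step drawn here, read from left to right, is a syn elimination of a sulfilimine over five centres, the nitrogen taking the beta hydrogen, giving an alkene and a sulfenamide.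

What could be expected from the structures alone? The forecaster reasoned that the sulfonyl group and the furan ring would drain electron density from N8 and leave it a duller base. It reasoned that the weak, polarised sulfur-nitrogen bond should ease the shift of electrons. The forecaster expected no help from the plain methyl carbon or from the unsubstituted alkene. For the reaction energy, the forecaster judged that the bonds traded would come close to balance, and that the fragmentation should still cost electronic energy.

A sceptic asks next which barrier is meant. Energies are given in electronic energy at ωB97M-V/def2-TZVP//B3LYP-D3(BJ)/def2-SVP in the gas phase and a barrier is counted from the reactant at its lowest located minimum, unless something else is named. On that footing the calculation places the saddle point at a 35.3 kcal/mol barrier above the reactant at its lowest located minimum, in electronic energy at ωB97M-V/def2-TZVP//B3LYP-D3(BJ)/def2-SVP in the gas phase. The blind forecast of 31.0 kcal/mol for the barrier in electronic energy above the reactant at its lowest located minimum at ωB97M-V/def2-TZVP//B3LYP-D3(BJ)/def2-SVP in the gas phase came out 4.3 kcal/mol too low.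

Is a bare electronic energy the right quantity to quote? Adding vibrations, the calculation has a 31.7 kcal/mol barrier above the reactant at its lowest located minimum, in electronic energy with zero-point energy at ωB97M-V/def2-TZVP//B3LYP-D3(BJ)/def2-SVP in the gas phase. Enthalpy gives a 31.4 kcal/mol barrier above the reactant at its lowest located minimum, in enthalpy at ωB97M-V/def2-TZVP//B3LYP-D3(BJ)/def2-SVP in the gas phase. Free energy brings a 32.9 kcal/mol barrier above the reactant at its lowest located minimum, in free energy (harmonic, 1 atm) at ωB97M-V/def2-TZVP//B3LYP-D3(BJ)/def2-SVP in the gas phase. Does the standard state matter? The other choice yields a 32.9 kcal/mol barrier above the reactant at its lowest located minimum, in free energy (harmonic, 1 M) at ωB97M-V/def2-TZVP//B3LYP-D3(BJ)/def2-SVP in the gas phase.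

And the softest vibrations? The treatment of low modes after Grimme gives each vibration an entropy between that of a harmonic oscillator and that of a free rotor, closer to the rotor the softer the vibration, while zero-point energy and enthalpy stay harmonic. That treatment yields a 32.3 kcal/mol barrier above the reactant at its lowest located minimum, in free energy (low modes after Grimme, 1 atm) at ωB97M-V/def2-TZVP//B3LYP-D3(BJ)/def2-SVP in the gas phase. With the other standard state it yields a 32.3 kcal/mol barrier above the reactant at its lowest located minimum, in free energy (low modes after Grimme, 1 M) at ωB97M-V/def2-TZVP//B3LYP-D3(BJ)/def2-SVP in the gas phase.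

What remains to be tested is the method itself, on unchanged geometries. One set of structures, the saddle point and the minima on both sides as optimised at B3LYP-D3(BJ)/def2-SVP, gives a barrier in electronic energy above the reactant at its lowest located minimum in the gas phase of 23.4 kcal/mol at B3LYP-D3(BJ)/def2-SVP, 29.6 kcal/mol at M06-2X/6-311+G(d,p), 34.3 kcal/mol at M06-2X/def2-TZVP, 31.5 kcal/mol at PBE0-D3(BJ)/def2-TZVP and 35.3 kcal/mol at ωB97M-V/def2-TZVP. Set against the level of the geometries, going from B3LYP-D3(BJ)/def2-SVP to M06-2X/6-311+G(d,p)//B3LYP-D3(BJ)/def2-SVP, in electronic energy in the gas phase, raises the barrier, counted from the reactant at its lowest located minimum, by 6.2 kcal/mol. Then, going from B3LYP-D3(BJ)/def2-SVP to M06-2X/def2-TZVP//B3LYP-D3(BJ)/def2-SVP, in electronic energy in the gas phase, raises the barrier, counted from the reactant at its lowest located minimum, by 10.9 kcal/mol. In the same comparison, going from B3LYP-D3(BJ)/def2-SVP to PBE0-D3(BJ)/def2-TZVP//B3LYP-D3(BJ)/def2-SVP, in electronic energy in the gas phase, raises the barrier, counted from the reactant at its lowest located minimum, by 8.1 kcal/mol.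

Where does the step lead? The path ends with a 2.3 kcal/mol reaction energy between the minima at the two ends of the path, in electronic energy at ωB97M-V/def2-TZVP//B3LYP-D3(BJ)/def2-SVP in the gas phase. The geometry's own level has a -5.9 kcal/mol reaction energy between the minima at the two ends of the path, in electronic energy at B3LYP-D3(BJ)/def2-SVP in the gas phase. The separated products show a 7.1 kcal/mol reaction energy between the separate, relaxed molecules of the two sides, in electronic energy at ωB97M-V/def2-TZVP//B3LYP-D3(BJ)/def2-SVP in the gas phase. The blind forecast of 9.0 kcal/mol for the reaction energy in electronic energy between the separate, relaxed molecules of the two sides at ωB97M-V/def2-TZVP//B3LYP-D3(BJ)/def2-SVP in the gas phase came out 1.9 kcal/mol too high, which counts as a hit.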